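Begin with what is drawn, and keep your eyes on the labelled atoms: `O=C1C[C@@H]2CC[C@@H]([C@@]2([C:2]1=[CH2:6])O)[C@@H]([C@H](C=C)C)O.C[CH:7]C>>O[C@H]([C@H](C=C)C)[C@@H]1[C@@]2([C:2]([CH2:6][CH:7](C)C)C(=O)C[C@@H]2CC1)O`. What sits on the reacting atoms? The substrate is built from two five-membered rings that share a bond, and one of these rings holds the ketone. C2 belongs to that ring; its ring neighbours are the carbonyl carbon and the carbon bearing a hydroxyl group. C6 lies outside the ring, a methylene end with two hydrogens and its double bond to C2. In the isopropyl radical, C7 is the radical centre, and it bears two methyl groups and one hydrogen. The side chain holds a second alkene, and you can see that the drawn reaction leaves it untouched.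

Which bonds change? Compare the two sides: C6-C7 forms, and C2-C6 becomes a single bond. In the product, C2 carries the unpaired electron, right next to the carbonyl carbon. The drawing shows an addition of a carbon radical at the methylene end of an alkene that bears a carbonyl group.

What should you ask now? How far apart are C6 and C7 in the transition structure, and how much has the double bond stretched? Look at the pictures side by side. The substrate has C2-C6 at 1.33 Å at the path's reactant end. The saddle point shows C6-C7 at 2.34 Å in the transition structure, with C2-C6 measuring 1.36 Å in the transition structure. The optimised product has a C6-C7 distance of 1.54 Å at the end of the path, with a C2-C6 distance of 1.49 Å at the path's end.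

How large is the barrier? For the energies, note that the zero is the two partners' complex, in gas-phase electronic energy. Both geometries and energies rest on OrbMol v2, which is a neural network potential. The calculation puts this step at a 5.3 kcal/mol barrier. And where does the step come out? It comes out with a reaction energy of -30.1 kcal/mol between the two end minima. Just one starting arrangement and conformer of the partners was followed. The potential was trained to match ωB97M-V with def2-TZVPD.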